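`CO[C:4]([O:7][CH2:5][C:6](Cl)=[CH2:3])=[CH2:9]`

What changes in the barrier and the transition state of this rearrangement when the group on C6 is chloro in one member and trimethylsilyl in the other?

The ring in which the bonds change has six atoms, C9, C4, O7, C5, C6 and C3, as the chloro member shows: `CO[C:4]([O:7][CH2:5][C:6](Cl)=[CH2:3])=[CH2:9]>>CO[C:4](=[O:7])[CH2:9][CH2:3][C:6](Cl)=[CH2:5]`. The trimethylsilyl member carries the same atoms: `CO[C:4](=[CH2:9])[O:7][CH2:5][C:6]([Si](C)(C)C)=[CH2:3]>>CO[C:4]([CH2:9][CH2:3][C:6]([Si](C)(C)C)=[CH2:5])=[O:7]`. Reading the reactant along its chain, C9 is the methylene end of a double bond to C4, C4 bears the methoxy group and O7, O7 is joined to C5, C5 to C6, and C6 has a double bond to the methylene end C3. The two ends of the chain meet, so C9-C3 forms and O7-C5 breaks. Comparing the two sides of the drawing, C4-O7 rises to a double bond and C5-C6 rises to a double bond, while C9-C4 drops to a single bond and C6-C3 drops to a single bond. The drawn product is an ester at C4, linked through C9 and C3 to C6.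

The one change sits on C6. That atom belongs to the ring and stands in neither the forming nor the breaking bond. It is bonded to C3, which takes the new bond, and to C5, which loses its bond to O7. How high is the barrier in each member? What does each transition state look like along C9-C3 and O7-C5?

The setting, unless another is named: electronic energy, ωB97M-V/def2-TZVP//B3LYP-D3(BJ)/def2-SVP, the gas phase, with a barrier measured from the reactant at its lowest located minimum. For the barrier, going from the trimethylsilyl member to the chloro member raises the barrier in electronic energy above the reactant at its lowest located minimum at ωB97M-V/def2-TZVP//B3LYP-D3(BJ)/def2-SVP in the gas phase by 1.3 kcal/mol, from 24.1 kcal/mol to 25.4 kcal/mol. In the same pair, the barrier in electronic energy above the reactant at its lowest located minimum at B3LYP-D3(BJ)/def2-SVP in the gas phase for the trimethylsilyl member, 19.9 kcal/mol, is lower than that for the chloro member, 21.3 kcal/mol.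

Now the transition states, taken bond by bond. The group stands next to C3, and C9-C3 is the new bond. How long is it in each member? C9-C3 at the transition state of the trimethylsilyl member, 2.43 Å, is longer than that bond at the transition state of the chloro member, 2.36 Å. The group also stands next to C5. How long is the breaking bond O7-C5? O7-C5 at the transition state of the chloro member, 1.79 Å, is shorter than that bond at the transition state of the trimethylsilyl member, 1.83 Å.

How far have the bonds come at the saddle point? The bond orders are of Wiberg's kind, in the IAO basis, at B3LYP-D3(BJ)/def2-SVP. On that measure, the two members are about the same in the mean share of their change in bond order that the two forming and breaking bonds have made and the synchronicity, all at the transition state. Along the path, the transition state is early in both members.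

Where does each member end? Both products keep their group on C6, now on the double bond to C5. The reaction energy in electronic energy between the reactant and the product, each at its lowest located minimum at ωB97M-V/def2-TZVP//B3LYP-D3(BJ)/def2-SVP in the gas phase for the chloro member, -37.6 kcal/mol, is lower than that for the trimethylsilyl member, -35.5 kcal/mol.

Does the C9-C3 distance at the transition state go along with the barrier here?

In this pair the lower barrier in electronic energy above the reactant at its lowest located minimum at ωB97M-V/def2-TZVP//B3LYP-D3(BJ)/def2-SVP in the gas phase goes with the longer C9-C3 distance at the transition state.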